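A: On seeing the structures, the forecaster thought of the carboxyl group as the thing that changes place. It pictured the carboxyl carbon as a bridge between the two outer carbons of the three-carbon unit.

B: Let me read the drawing for myself. The reactant is `C[C:9](O)([C:6](=O)O)/[C:5](O)=[CH:3]\O`. C9 carries a methyl group, a hydroxyl group, the carboxyl carbon C6 and the enol carbon C5. C5 is doubly bonded to C3, and each of these two bears a hydroxyl group.

A: And the product is `C/[C:9](O)=[C:5](/O)[CH:3](O)[C:6](=O)O`. C6-C9 breaks and C3-C6 forms. C3-C5 drops to a single bond, and C5-C9 rises to a double bond. No bond to hydrogen changes. The reacting atoms C3, C5, C9 and C6 make a ring of four at the saddle point.

B: What did the forecaster make of the position of the transition state?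

A: The forecaster reasoned that the breaking bond and the forming bond are of the same kind. It thought that the two sides should differ by a small energy. From these two points it expected a symmetric bridge, with the two partial bonds stretched alike, and a central transition state.

B: And the height of the barrier?

A: The forecaster argued that the carbonyl part of the migrating group could take up electron density from the three-carbon unit. It reasoned that the hydroxyl groups would ease the migration. The methyl group on C9 was thought to help in the same sense. On the barrier it guessed a value for a bridged carbon migration eased by these groups.

B: Then the geometry. How long are the two partial bonds?

A: The calculation gives C3-C6 at 1.72 Å and C6-C9 at 1.74 Å at the transition state.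

B: How far has each bond come?

A: A word on the measures: the charges are IAO charges and the bond orders are of Wiberg's kind, in the IAO basis, at B3LYP-D3(BJ)/def2-SVP on the data set's geometries. The calculation finds C3-C6 with a bond order of 0.67 at the transition state and C6-C9 with a bond order of 0.64. On the share of each: C3-C6 has made 73% of its change in bond order, and C6-C9 has made 30% of its change in bond order. For the pair, on average the two forming and breaking bonds stand at 52% of their change in bond order.

B: And the two bonds of the three-carbon unit?

A: The calculation gives C5-C9 with a bond order of 1.06 and C3-C5 with a bond order of 1.05.

B: Now the energies. What is the convention?

A: In this conversation what follows is electronic energy at B3LYP-D3/TZVP in the gas phase wherever nothing else is named, with each barrier counted from the reactant as the data set optimised it on its own. The energies are the RGD1 data set's own, at B3LYP-D3/TZVP; the set assigned the saddle point to this reaction with a trained classifier and reports no path followed from it at a DFT level; bond orders and charges are ours, at B3LYP-D3(BJ)/def2-SVP on the data set's geometries.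

B: How high is the saddle point?

A: The calculation gives a barrier of 56.4 kcal/mol in electronic energy at B3LYP-D3/TZVP in the gas phase (above the reactant as the data set optimised it on its own).

B: And the two sides against each other?

A: The calculation gives a reaction energy of -2.0 kcal/mol in electronic energy at B3LYP-D3/TZVP in the gas phase (between the molecules of the two sides, each as the data set optimised it on its own). For the back reaction it gives a 58.4 kcal/mol reverse barrier in electronic energy at B3LYP-D3/TZVP in the gas phase (above the product as the data set optimised it on its own).

B: Take the guesses one by one, the energy to begin with.

A: On the height: the blind forecast of 33.0 kcal/mol for the barrier in electronic energy at B3LYP-D3/TZVP in the gas phase (above the reactant as the data set optimised it on its own) came out 23.4 kcal/mol too low.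

B: The forming bond?

A: On its length: the blind forecast of 2.05 Å for C3-C6 at the transition state came out 0.33 Å too long.

B: The breaking bond?

A: On its length: the forecast of 2.08 Å for C6-C9 came out 0.34 Å too long.

B: And the position of the saddle point?

A: On that point, the blind forecast that the transition state would be central holds: this is a central transition state.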